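In the reactant `COC/[CH:3]=[CH:8]/[CH2:1][O:4][C:2]#[N:6]` a cyanate group hangs on an allylic methylene carbon: O4 is bonded to C1 and to the cyanate carbon C2, and C2 carries the terminal nitrogen N6 through a triple bond. C1 is joined to C8, and C8 is doubly bonded to C3, the alkene carbon that bears the methoxymethyl group. In the product `COC[C@H:3]([CH:8]=[CH2:1])[N:6]=[C:2]=[O:4]` the nitrogen sits on C3, the vinyl group is made of C8 and C1, and the heteroatom chain has become an isocyanate group. Reading one structure against the other gives the list of changes. N6-C3 forms. O4-C1 breaks. C2-O4 rises to a double bond, and C1-C8 rises to a double bond as well. C8-C3 drops to a single bond, and C2-N6 drops to a double bond. The atoms C1, O4, C2, N6, C3 and C8 close a ring of six atoms at the transition state.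

From the structures alone a forecaster reasoned as follows. Nothing is charged and nothing leaves, so a reorganization through a cyclic array of six atoms should run in one stage over one transition state. The forecaster judged the cyanate group to be much less stable than the isocyanate group, so the step was expected to be strongly downhill. A transition state still close to the reactant in geometry would go with that, and the forecaster inferred an early one. On the sequence, the forecaster pictured the bond from O4 to C1 as the weak link of the cyanate group, with the allylic position expected to support partial positive character as that bond loosens. The nitrogen was thought to become nucleophilic only as the cleavage proceeds, so the breaking of O4-C1 was expected to come before the making of N6-C3. The forecaster reasoned from all this to a value for the barrier.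

Two conventions come next. For the energies, unless something else is named, an energy here is an electronic energy at B3LYP-D3(BJ)/def2-SVP in the gas phase, and a barrier is counted from the minimum at the reactant end of the path. For the bonds, by bond order is meant the Wiberg bond order in the IAO basis, by charge the IAO charge.

The path is now followed from the reactant end, with an eye on the distance from N6 to C3 and on the bond that ties O4 to C1. In the calculation, at 1% of the stretch of the path in which the bonds change the electronic energy at B3LYP-D3(BJ)/def2-SVP in the gas phase is 7.5 kcal/mol above the minimum at the reactant end of the path, with N6-C3 at 2.80 Å (bond order 0.02), O4-C1 at 1.55 Å (0.77). Where does the top of the profile lie? The transition state comes at 34% of the stretch of the path in which the bonds change. The climb to it comes out as a 14.6 kcal/mol barrier in electronic energy above the minimum at the reactant end of the path at B3LYP-D3(BJ)/def2-SVP in the gas phase. A single-point energy on the same geometries yields an 18.9 kcal/mol barrier in electronic energy above the minimum at the reactant end of the path at ωB97M-V/def2-TZVP//B3LYP-D3(BJ)/def2-SVP in the gas phase. Concerning the height, the blind forecast of 20.0 kcal/mol for the barrier in electronic energy above the minimum at the reactant end of the path at B3LYP-D3(BJ)/def2-SVP in the gas phase came out 5.4 kcal/mol too high. As to the place of the saddle point, the blind forecast that the transition state would be early holds: judged by how far the bond changes have come, the transition state is early.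

How do the two bonds stand relative to each other on the way? O4-C1 reaches half of its change at 27% of the stretch of the path in which the bonds change. N6-C3 reaches half of its change at 65% of that stretch. The blind forecast that O4-C1 would change before N6-C3 along the path holds: along the path N6-C3 lags behind O4-C1.

Beyond the saddle point the thing to look at is the contact between nitrogen and C3, together with what remains between O4 and C1. The computed path shows that at 75% of the stretch of the path in which the bonds change the electronic energy at B3LYP-D3(BJ)/def2-SVP in the gas phase is 1.0 kcal/mol above the minimum at the reactant end of the path, with N6-C3 at 1.88 Å (bond order 0.61), O4-C1 at 2.52 Å (0.05). There remains the overall form of the profile: the blind forecast that the path would run in one stage holds: the path has a single stage.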